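How high is the barrier for `[CH:7]#[N+:8][CH2-:9].COC(=O)[CH:2]=[CH2:1]>>COC(=O)[C@@H:2]1[CH:7]=[N:8][CH2:9][CH2:1]1`, and what does its transition state look like?

The forecaster thought that the left-hand molecule would be high in energy and very reactive without stabilising substituents. The step drawn here, read from left to right, is a 1,3-dipolar cycloaddition of a nitrile ylide to an alkene. Partner A is `[CH:7]#[N+:8][CH2-:9]`, which bears C7, N8 and C9, and partner B is `[CH2:1]=[CH:2]C(=O)OC`, which bears C1 and C2.

Let us read the drawing slowly before any number comes in. Partner A is a chain of three heavy atoms, with a formal positive charge on N8 and a formal negative charge on C9. Partner B has the double bond C2-C1, and the ester group stands on C2. Two new bonds form, C7-C2 and C9-C1, and C2-C1 drops to a single bond while C7-N8 drops from a triple to a double bond. The product as drawn holds a five-membered ring.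

You can now follow the forecaster's path from these atoms. The forecaster reasoned that C9 would carry the nucleophilic character of the dipole, which is probably mistaken, since the more nucleophilic end of a simple nitrile ylide is usually the nitrile carbon, here C7. The forecaster judged that the ester group would withdraw density from the double bond and that C1 would be the electrophilic site. From its premise about C9, it reasoned that the main interaction would join the filled orbital at C9 to the empty orbital at C1. The forecaster concluded that C9-C1 should be well advanced at the transition state and that C7-C2 should lag. The forecaster expected a low barrier, since it judged the orbital gap between the partners to be small. It reasoned that a low barrier and a strongly exothermic step should give an early transition state, with both forming bonds long.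

Now put the same structures to the calculation, one question at a time. Begin with the geometry, where you can picture each contact. Along the path the bonds change in one stage. At the saddle point the optimised structure has C7-C2 at 2.51 Å at the transition state. The forecast of 2.65 Å for C7-C2 proved 0.14 Å too long, which counts as a hit. For the second forming bond the calculation places C9-C1 at 2.39 Å. The forecast of 2.20 Å for C9-C1 proved 0.19 Å too short. The finished ring has C7-C2 at 1.53 Å at the product end of the path and C9-C1 at 1.55 Å.

Turn now to the energies: unless something else is named, barriers are counted from the separated molecules and given in electronic energy, in the gas phase, at ωB97M-V/def2-TZVP//B3LYP-D3(BJ)/def2-SVP. For the step from end to end, the calculation has a -75.6 kcal/mol reaction energy between the separate, relaxed molecules of the two sides, in electronic energy at ωB97M-V/def2-TZVP//B3LYP-D3(BJ)/def2-SVP in the gas phase. The climb to the saddle point comes out as a 6.4 kcal/mol barrier above the complex of the two partners, in electronic energy at ωB97M-V/def2-TZVP//B3LYP-D3(BJ)/def2-SVP in the gas phase. The same saddle point also stands at a 1.8 kcal/mol barrier above the separated molecules, in electronic energy at ωB97M-V/def2-TZVP//B3LYP-D3(BJ)/def2-SVP in the gas phase. The blind forecast of 5.5 kcal/mol for the barrier in electronic energy above the separated molecules at ωB97M-V/def2-TZVP//B3LYP-D3(BJ)/def2-SVP in the gas phase proved 3.7 kcal/mol too high.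

That leaves the look of the transition state, and for this we need the electrons as well as the distances. By bond order is meant the Wiberg bond order in the IAO basis, by charge the IAO charge, at B3LYP-D3(BJ)/def2-SVP. Between the two molecules, partner A has given up 0.15 e of charge at the transition state, and partner B has taken up 0.15 e of charge at the transition state. Atom by atom, the dipole shows -0.22 e on C7 at the reactant end of the path and -0.10 e on C7 at the transition state. On the alkene end, the computed values include -0.23 e on C1 at the reactant end of the path and -0.28 e on C1 at the transition state.

Next, follow the motion across the saddle point, which has a single imaginary frequency of 346i cm-1. In that motion, C7-C2 makes up 35% of the stretching of the two forming bonds in the imaginary mode, and C9-C1 makes up 65% of the stretching of the two forming bonds in the imaginary mode. The computed structure has C7-C2 with a bond order of 0.19 at the transition state and C9-C1 with a bond order of 0.27. Among the bonds already present, it has C2-C1 with a bond order of 1.65 and N8-C9 with a bond order of 1.44. The calculation assigns the step a synchronicity of 0.82 at the transition state. Measured along the way to the product, C7-C2 has covered 19% of the way to its product bond order at the transition state, and C9-C1 has covered 27% of the way to its product bond order. The two forming bonds have made 23% of their change in bond order on average. As to the position of this saddle point on the path, the blind forecast that the transition state would be early holds: this is an early transition state.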